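Bonds to make and break, read off the labels in `COC(OC)/[C:4]([CH:8]=[CH2:9])=[CH:1]/[C:7](C)=[C:5]=O>>COC(OC)[C:4]1=[CH:8][CH2:9][C:5](=O)[C:7](C)=[CH:1]1`: C5-C9 is the one new bond, and five other bonds change order. As drawn, from left to right, this step is a six-electron ring closure of a dienylketene to a cyclohexa-2,4-dienone.

The reactant is an open chain of six carbons, running C9, C8, C4, C1, C7, C5. C9 is a terminal methylene carbon, double-bonded to C8, and C8 carries one hydrogen and a single bond to C4. C4 is double-bonded to C1 and bears the dimethoxymethyl group, one carbon with a hydrogen and two methoxy groups on it. C1 carries one hydrogen and a single bond to C7. C7 bears a methyl group and is double-bonded to C5. C5 is the ketene carbon, with one double bond to C7 and one to oxygen, and it carries no hydrogen. The two carbon ends of the chain, C9 and C5, are the atoms that meet.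

C5-C9 forms, and that closes the ring. C8-C9 drops to a single bond, C4-C8 rises to a double bond, C1-C4 drops to a single bond, C7-C1 rises to a double bond, and C5-C7 drops to a single bond. The bond from C5 to oxygen stays double as drawn, and every hydrogen stays on its carbon: one each on C1 and C8, two on C9. The dimethoxymethyl group stays on C4 and the methyl group on C7. What is new in `COC(OC)[C:4]1=[CH:8][CH2:9][C:5](=O)[C:7](C)=[CH:1]1` is the six-membered carbon ring, with C9 as its methylene carbon between C8 and C5, and C5 as its ketone carbon.

The geometries come from B3LYP-D3(BJ)/def2-SVP; the barriers, electronic energies in the gas phase, count from the reactant at its lowest located minimum. From M06-2X/def2-TZVP to ωB97M-V/def2-TZVP this step's barrier goes from 10.3 kcal/mol to 10.1 kcal/mol: by -0.2 kcal/mol. Over 83 steps of the class, computed alike, that change has a median of -0.7 kcal/mol; its middle eight tenths run from -1.1 kcal/mol to -0.4 kcal/mol: this step lies over the upper end of that span. In eight of ten or more of these steps the class's median, added to the barrier at M06-2X/def2-TZVP, gave the barrier at ωB97M-V/def2-TZVP to within 0.4 kcal/mol: on a next step of the class computed alike allow for that much. This step's own sum, 9.6 kcal/mol, misses its barrier at ωB97M-V/def2-TZVP by 0.5 kcal/mol: more than the allowance; taken as it is, the barrier at M06-2X/def2-TZVP misses that at ωB97M-V/def2-TZVP by 0.2 kcal/mol; this step is itself among the 83 steps counted.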